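Methanol adds to a nitroso group: `C[OH:9].[H]/N=C(\N)[N:4]=[O:1]>>[H]/N=C(\N)[N:4]([OH:1])[O:9]C`. How high is the barrier, and how long are N4-O9, O1-H9 and O9-H9 at the transition state? The energies are electronic energies at B3LYP-D3/TZVP in the gas phase, each side as the set optimised it, each molecule on its own: the energies and the saddle point come from the RGD1 data set, which assigned the saddle point to this reaction with a trained classifier and reports no path followed from it at a DFT level. Ours are the bond orders (Wiberg, IAO basis) and the IAO charges, at B3LYP-D3(BJ)/def2-SVP on the set's geometries.

What has to be known at the start is which bonds change. In the reactants, methanol `C[OH:9]` holds H9 on O9, and `[H]/N=C(\N)[N:4]=[O:1]` has N4 joined to O1 by a double bond. In the product `[H]/N=C(\N)[N:4]([OH:1])[O:9]C`, N4 bears the methoxy oxygen O9, and O1 bears the former H9. So N4-O9 forms, O1-H9 forms, O9-H9 breaks, and N4-O1 drops to a single bond.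

What shape does the saddle point take? The reacting atoms N4, O1, H9 and O9 form a ring of four atoms there.

Where does H9 sit between its two oxygens? In the optimised saddle point, O1-H9 at the transition state, 1.22 Å, and O9-H9, 1.24 Å, are about the same. Do the bond orders tell the same of these two bonds? By that measure, O9-H9 and O1-H9 are about equally far along at the transition state.

How close has O9 come to N4? The computed geometry has N4-O9 at 1.80 Å at the transition state, with a bond order of 0.62 for N4-O9. What remains of the nitroso double bond? The calculation finds a bond order of 1.21 for N4-O1.

Where does the saddle point stand between the two sides? On that question, on average the three forming and breaking bonds stand at 54% of their change in bond order, and the transition state is central.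

How high is the climb? It comes out as a barrier of 44.0 kcal/mol above the separate reactants. What does the product side return? The reaction comes with a 0.1 kcal/mol reaction energy. The way back meets a 43.8 kcal/mol reverse barrier above the product.

The answer: a barrier of 44.0 kcal/mol above the separate reactants at B3LYP-D3/TZVP; N4-O9 at 1.80 Å and O1-H9 at 1.22 Å and O9-H9 at 1.24 Å at the transition state.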